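How high is the barrier when these two molecules add to each other, and how far does the number differ from one level of theory to another?

Let us begin with the drawing: `CC(C)/[CH:7]=[N+:8]1\CCC(=O)[N-:5]1.C[CH:4]=[O:9]>>CC(C)[C@@H:7]1[N:8]2CCC(=O)[N:5]2[O:9][C@@H:4]1C`. On the left, C7 carries an isopropyl group and one hydrogen, and it is double-bonded to N8, which bears the formal positive charge. N8 is also bonded to N5, which bears the formal negative charge. N5 sits next to a carbonyl group, and two methylene groups lead from that carbonyl carbon back to N8, closing a five-membered ring. In the partner, C4 carries a methyl group and one hydrogen, and it is double-bonded to O9. Reading across the arrow, two bonds form, C7-C4 and N5-O9. C7-N8 drops to a single bond, and so does C4-O9. On the right, neither N5 nor N8 bears a formal charge.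

The step drawn here, read from left to right, is a 1,3-dipolar cycloaddition of an azomethine imine to a carbonyl group. This way round is one of two ways in which these two partners could add; calculation alone does not settle which way such partners take in an experiment.

The saddle point between these two sides has the endo shape: the methyl group on C4 points to the side of N8. It and the minima on both sides were optimised at B3LYP-D3(BJ)/def2-SVP, and every other level here is a single point on those geometries. Two things are open. How high is the barrier at that level? And how far does the number differ at B3LYP-D3(BJ)/def2-TZVP and at M06-2X/def2-TZVP?

One convention comes before any energy: the level is B3LYP-D3(BJ)/def2-SVP in the gas phase, the energies are given in electronic energy and a barrier is counted from the separated molecules, unless something else is named.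

Take the shifts before the barriers themselves, and begin by keeping the functional while the basis set changes. From B3LYP-D3(BJ)/def2-SVP to B3LYP-D3(BJ)/def2-TZVP//B3LYP-D3(BJ)/def2-SVP the barrier, counted from the separated molecules, rises by 5.6 kcal/mol; both barriers are in electronic energy in the gas phase. Now the functional changes too. From B3LYP-D3(BJ)/def2-SVP to M06-2X/def2-TZVP//B3LYP-D3(BJ)/def2-SVP the barrier, counted from the separated molecules, rises by 6.5 kcal/mol; both barriers are in electronic energy in the gas phase.

Now for the heights themselves. With the saddle point and the minima on both sides kept as optimised at B3LYP-D3(BJ)/def2-SVP, the barrier in electronic energy above the separated molecules in the gas phase comes to 19.3 kcal/mol at B3LYP-D3(BJ)/def2-SVP, 24.9 kcal/mol at B3LYP-D3(BJ)/def2-TZVP and 25.8 kcal/mol at M06-2X/def2-TZVP.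

The product `CC(C)[C@H]1[C@@H](C)ON2C(=O)CCN12` brings a question of its own: what separates the right-hand side from the left at each of these levels? The calculation arrives at a reaction energy of 13.3 kcal/mol at B3LYP-D3(BJ)/def2-SVP in the gas phase, in electronic energy, between the separate, relaxed molecules of the two sides. Next comes a reaction energy of 20.6 kcal/mol at B3LYP-D3(BJ)/def2-TZVP//B3LYP-D3(BJ)/def2-SVP in the gas phase, in electronic energy, between the separate, relaxed molecules of the two sides. Last of the three stands a reaction energy of 11.6 kcal/mol at M06-2X/def2-TZVP//B3LYP-D3(BJ)/def2-SVP in the gas phase, in electronic energy, between the separate, relaxed molecules of the two sides.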